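`C/[CH:2]=[N:5]\N.C[N:9](C)[C:3]#N`

The ring of atoms in which the bonds change has four members at the saddle point, C2, N5, C3 and N9, in the reaction `C/[CH:2]=[N:5]\N.C[N:9](C)[C:3]#N>>C[C@@H:2]([N:5](N)[C:3]#N)[N:9](C)C`. In this step two carbon-nitrogen bonds form, a carbon-nitrogen bond breaks and a carbon-nitrogen double bond becomes a single bond; the steps of its class, steps that start from two molecules, taken from a public data set and computed anew, all share this pattern of bonds between the same elements. Membership goes by the changing bonds and by which of them share an atom, not by what else the molecules bear; the largest member has 10 non-hydrogen atoms.

One molecule is the hydrazone of acetaldehyde, `C/[CH:2]=[N:5]\N`. Its C2 bears a methyl group and a hydrogen and is double-bonded to N5, and N5 also bears an amino group. The other is dimethylcyanamide, `C[N:9](C)[C:3]#N`. Its N9 bears two methyl groups and is singly bonded to C3, the carbon of the cyano group. Both molecules are open-chain and uncharged as drawn. N9-C3 breaks, and C3-N5 forms at the other nitrogen. N9-C2 forms, and C2-N5 drops to a single bond. In the product, `C[C@H:2]([N:9](C)C)[N:5](N)[C:3]#N`, C2 bears the methyl group, the hydrogen, N9 and N5, four different groups, and it is drawn with one configuration. N5 bears C2, the amino group and the cyano group through C3.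

The two barriers told here count from the separated molecules; in this class two molecules meet at the saddle point; all at B3LYP-D3(BJ)/def2-SVP in the gas phase, the geometries and harmonic frequencies too. To the electronic barrier is added the change in zero-point energy, the energy that a molecule's vibrations keep even at absolute zero. This step has an electronic barrier of 47.2 kcal/mol; with zero-point energy it stands at 48.4 kcal/mol: a correction of +1.2 kcal/mol. Counted over 102 of the class's steps, the correction has a median of +1.2 kcal/mol; the middle four fifths reach from +0.1 kcal/mol to +1.9 kcal/mol; the step told here lies inside that range. With 1.2 kcal/mol added, the electronic barrier met the barrier with zero-point energy within 1.1 kcal/mol in at least four of five counted steps; the same serves for a further step of the class. Applied here the rule yields 48.4 kcal/mol, the calculation 48.4 kcal/mol; that leaves 0.0 kcal/mol, which is inside the margin.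

How often such an estimate holds was counted on some computed cases of the class; for further cases it may hold less often.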